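Take the structures as drawn, and read off the groups around the reacting atoms: `C=C/C(C)=[C:9](/[NH2+:2]c1ccc(Cl)cc1)[O-:3].[OH2:4]>>C=C/C(C)=[C:9](/[NH:2]c1ccc(Cl)cc1)[OH:3].[OH2:4]`. On the left, C9 carries both O3, with a formal negative charge, and N2, with a formal positive charge. N2 also bears H2 and a phenyl ring with chlorine in the para position. C9 is joined by a double bond to a carbon that holds a methyl group and a vinyl group, and C9 keeps that double bond on both sides of the reaction. Beside this molecule stands a water molecule, with O4 bearing H4. On the right, O3 bears the former H4, O4 bears the former H2, and N2 and O3 carry no formal charge. Both sides hold the same atoms, and the net charge is zero on each. Count the bonds: H2-O4 and O3-H4 form, H2-N2 and O4-H4 break. Each moving hydrogen is named for the atom it starts on, and you can trace each one from left to right. H2 moves from N2 to O4, and H4 moves from O4 to O3. The water molecule on the right keeps O4 and holds H2 in place of H4.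

The step drawn here, read from left to right, is a proton transfer step of an addition of a nitrogen nucleophile to a heterocumulene (the proton moves in the zwitterion over one relay molecule).

Two conventions come next. Bond orders are Wiberg bond orders in the IAO basis and charges are IAO charges. Barriers are counted from the complex of the two partners; unless something else is named they are given in electronic energy, in a conductor-like polarizable continuum model of water, at B3LYP-D3(BJ)/ma-def2-SVP (with p functions on hydrogen); the geometries were optimised in that medium too.

Walk along the path from the reactant end. Watch H2 and H4, and the atoms on each side of them: at 4% of the stretch of the path in which the bonds change the electronic energy at B3LYP-D3(BJ)/ma-def2-SVP (with p functions on hydrogen) in a conductor-like polarizable continuum model of water is 1.0 kcal/mol above the complex of the two partners, with H2-O4 at 1.65 Å (bond order 0.15), O3-H4 at 1.61 Å (0.16), H2-N2 at 1.06 Å (0.73), O4-H4 at 1.00 Å (0.71).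

Where does the transition state lie? The transition state comes at 39% of the stretch of the path in which the bonds change. What do the four changing bonds look like there? At 39% of the stretch of the path in which the bonds change the electronic energy at B3LYP-D3(BJ)/ma-def2-SVP (with p functions on hydrogen) in a conductor-like polarizable continuum model of water is 7.2 kcal/mol above the complex of the two partners, with H2-O4 at 1.25 Å (bond order 0.41), O3-H4 at 1.27 Å (0.39), H2-N2 at 1.27 Å (0.47), O4-H4 at 1.16 Å (0.49). How far have the bond changes come at that point? Judged by how far the bond changes have come at the transition state, 42% on average (under 40% early, over 60% late), the transition state is central; the per cent of the stretch says where it lies on the way, which is another measure. How high is that point? The calculation gives a barrier of 7.2 kcal/mol in electronic energy above the complex of the two partners at B3LYP-D3(BJ)/ma-def2-SVP (with p functions on hydrogen) in a conductor-like polarizable continuum model of water. Beside it stands a barrier of 8.2 kcal/mol in electronic energy above the complex of the two partners at ωB97M-V/def2-TZVP//B3LYP-D3(BJ)/ma-def2-SVP (with p functions on hydrogen) in a conductor-like polarizable continuum model of water.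

Do the bonds change together, or one after the other? Along the path O3-H4 and H2-O4 change together. And what of O4-H4, the bond that H4 leaves? Along the path O3-H4 and O4-H4 change together. And H2-N2? Along the path O4-H4 and H2-N2 change together.

Go on along the path, and look at O4-H4 and H2-N2: at 77% of the stretch of the path in which the bonds change the electronic energy at B3LYP-D3(BJ)/ma-def2-SVP (with p functions on hydrogen) in a conductor-like polarizable continuum model of water is 6.7 kcal/mol below the complex of the two partners, with H2-O4 at 0.99 Å (bond order 0.74), O3-H4 at 1.00 Å (0.70), H2-N2 at 1.75 Å (0.13), O4-H4 at 1.60 Å (0.16). At 77% of that stretch the path is not yet at its end: the energy there lies 5.3 kcal/mol above the minimum at the product end of the path. Across the step as a whole, you get a reaction energy of -12.0 kcal/mol in electronic energy between the minima at the two ends of the path at B3LYP-D3(BJ)/ma-def2-SVP (with p functions on hydrogen) in a conductor-like polarizable continuum model of water.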